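In `C[CH2:2][C:9](=O)[N-:5][Cl:8]>>C[CH2:2][N:5]=[C:9]=O.[Cl-:8]`, which bond moves first, and how high is the climb to reach that point? As drawn, from left to right, this step is a Hofmann rearrangement of an N-haloamide anion to an isocyanate and a halide ion.

Start with what you can read off the drawing. You have a negatively charged nitrogen, N5, which carries the chlorine Cl8 and is joined to the carbonyl carbon C9. C9 also holds the ethyl group through its methylene carbon C2. Now compare the two ends. In the product C2 sits on N5, the chlorine has left as chloride, and C9 stands between nitrogen and oxygen with two double bonds. So C2-N5 forms, C2-C9 breaks and N5-Cl8 breaks, while C9-N5 rises to a double bond.

Does the ethyl group travel to a nitrogen that has already lost its chlorine, or does everything happen in one passage? The path has a single stage. The structure to look at, then, is the transition state.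

The optimised reactant has C2-C9 measuring 1.54 Å at the reactant end of the path and N5-Cl8 measuring 1.82 Å. Move to the transition state and you find 2.08 Å for C2-N5 and 1.71 Å for C2-C9 and 2.47 Å for N5-Cl8 at the transition state.

Next you need a measure of bonding. Bond orders are Wiberg bond orders in the IAO basis and charges are IAO charges, at B3LYP-D3(BJ)/ma-def2-SVP (with p functions on hydrogen). Set the two breaking bonds side by side. The bond order of C2-C9 at the transition state, 0.59, is larger than that of N5-Cl8, 0.29.

How far has each bond come? N5-Cl8 has made 68% of its change in bond order at the transition state, C2-C9 has made 38% of its change in bond order, and C2-N5 has made 27% of its change in bond order. Which moves first, then? Along the path N5-Cl8 changes before C2-N5, and along the path C2-C9 lags behind N5-Cl8.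

Where does this structure lie between the two ends? The three forming and breaking bonds have made 44% of their change in bond order on average at the transition state, and this is a central transition state. What carries the system across? The structure has a single imaginary frequency of 463i cm-1, and in that mode N5-Cl8 makes up 48% of the stretching of the three forming and breaking bonds in the imaginary mode.

Which atom takes up the electrons as the chlorine departs? Follow Cl8 along the path: the calculation has Cl8 with a charge of -0.16 e at the reactant end of the path against Cl8 with a charge of -0.75 e at the transition state. Beside that, take N5 with a charge of -0.54 e at the reactant end of the path against N5 with a charge of -0.33 e at the transition state.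

Now for the price of reaching this structure. Barriers are counted from the minimum at the reactant end of the path; unless something else is named they are given in electronic energy with zero-point energy, in a conductor-like polarizable continuum model of water, at ωB97M-V/def2-TZVP//B3LYP-D3(BJ)/ma-def2-SVP (with p functions on hydrogen); the geometries were optimised in that medium too. The calculation gives a barrier in electronic energy with zero-point energy above the minimum at the reactant end of the path at ωB97M-V/def2-TZVP//B3LYP-D3(BJ)/ma-def2-SVP (with p functions on hydrogen) in a conductor-like polarizable continuum model of water that comes to 18.9 kcal/mol.

And where does the step end? The computed step finishes with a -38.3 kcal/mol reaction energy in electronic energy with zero-point energy between the minima at the two ends of the path at ωB97M-V/def2-TZVP//B3LYP-D3(BJ)/ma-def2-SVP (with p functions on hydrogen) in a conductor-like polarizable continuum model of water.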